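Looking at `C/[C:5](=[N:2]/[CH:1](C)O)[OH:9]`, the forecaster pictured a ring of six atoms, H9, O9, C5, N2, C1 and H1, in which the two hydrogens would be handed to one another and leave as a single molecule. Let us draw what the structures demand. O9-H9 breaks, C1-H1 breaks, and H9-H1 forms. In the skeleton, C5-O9 rises to a double bond, C5-N2 drops to a single bond, and C1-N2 rises to a double bond. The products are `CC(=O)/N=C(/C)O` and `[H][H]`.

Now the reasoning toward the barrier. The forecaster reasoned that the hydrogen on oxygen would leave like a proton. It thought that the hydrogen on C1 should behave like a hydride, since that carbon bears a hydroxyl and a methyl group. The forecaster argued that this pairing would make the elimination feasible at all. It reasoned also that the new carbonyl and the conjugated skeleton should offset part of the cost of releasing hydrogen. Against that, the forecaster judged that two sigma bonds would have to be largely broken while the bond between the hydrogens would be only partly made, and that bringing the hydrogens face to face across the ring would cost further energy. From these points it expected a high barrier that would stop short of extreme.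

On geometry, the forecaster expected the new bond between the hydrogens to be stretched beyond its final length yet clearly present, and it expected the bond from oxygen to hydrogen to be lengthened as well. Since making and breaking should be about equally advanced, it concluded that the transition state would lie in the middle of the path.

We turn to the calculation, geometry before energy. At the saddle point the calculation gives lengths of 0.93 Å for H9-H1 and 1.69 Å for C1-H1 and 1.35 Å for O9-H9 at the transition state. For reference at the ends of the path, it gives O9-H9 at 0.98 Å at the reactant end of the path and H9-H1 at 0.76 Å at the product end of the path. A word on definitions: the bond orders are of Wiberg's kind, in the IAO basis and the charges are IAO charges, at B3LYP-D3(BJ)/def2-SVP. By that measure, on average the three forming and breaking bonds stand at 60% of their change in bond order at the transition state. The two hydrogens carry opposite signs there: the calculation gives H1 with a charge of -0.15 e and H9 with a charge of 0.19 e. As for the course of the path, the path has a single stage.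

Then the energy, and the convention comes with it: what follows is electronic energy at ωB97M-V/def2-TZVP on geometries from B3LYP-D3(BJ)/def2-SVP in the gas phase wherever nothing else is named, with each barrier counted from the minimum at the reactant end of the path. The calculation gives a 50.4 kcal/mol barrier in electronic energy above the minimum at the reactant end of the path at ωB97M-V/def2-TZVP//B3LYP-D3(BJ)/def2-SVP in the gas phase. Across the whole step it gives a reaction energy of 17.7 kcal/mol in electronic energy between the minima at the two ends of the path at ωB97M-V/def2-TZVP//B3LYP-D3(BJ)/def2-SVP in the gas phase.

Now we go through the items one at a time. On the height of the climb: the blind forecast of 65.0 kcal/mol for the barrier in electronic energy above the minimum at the reactant end of the path at ωB97M-V/def2-TZVP//B3LYP-D3(BJ)/def2-SVP in the gas phase came out 14.6 kcal/mol too high. On the bond between the hydrogens: the blind forecast of 1.05 Å for H9-H1 at the transition state came out 0.12 Å too long, which counts as a hit. On the bond from oxygen: the forecast of 1.30 Å for O9-H9 came out 0.05 Å too short, which counts as a hit. On the place of the saddle point along the path: the blind forecast that the transition state would be central holds: this is a central transition state.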